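In `CCC[C:3](=[O:5])[CH:1]=[C:7]=[O:6].C[C:2](C(F)(F)F)=[O:8]>>CCC[C:3]1=[CH:1][C:7](=[O:6])[O:8][C@:2](C)(C(F)(F)F)[O:5]1`, which bonds have to be made, which have to be broken, and what is each molecule on the two sides?

The step drawn here, read from left to right, is a [4+2] cycloaddition of an alpha-oxoketene with a carbonyl compound to a 1,3-dioxin-4-one.

O5-C2 and C7-O8 are the two bonds to be made, and both are new on the product side. O5 is the ketone oxygen of the first reactant, and C2 is the carbonyl carbon of the second. C7 is the central ketene carbon of the first reactant, and O8 is the carbonyl oxygen of the second. No pair of atoms bonded on the left stands apart on the right: what is lost is the double-bond character of three bonds. C2-O8 drops to a single bond, O5-C3 drops to a single bond, and C1-C7 drops to a single bond. C3-C1 rises to a double bond.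

The first reactant is an open chain in which the ketone carbon C3 bears a propyl group and is joined to C1, a carbon with one hydrogen at the end of the ketene unit. The second reactant is a ketone whose carbonyl carbon C2 bears a methyl group and a trifluoromethyl group. The product side is a single molecule with one six-membered ring, made up of four carbons and two oxygens. In that product C2 is a stereocentre, drawn in one configuration.

A single level serves throughout, B3LYP-D3(BJ)/def2-SVP in the gas phase, for geometries and harmonic frequencies too; both reaction energies are differences between the separate, relaxed molecules of the two sides, product side less reactant side; the class is one in which two molecules become one; each species counts as an ideal gas at 1 atm, 298.15 K. For this step the calculation gives a reaction energy of -33.8 kcal/mol in electronic energy and of -13.4 kcal/mol in free energy: its correction is +20.4 kcal/mol. By itself the entropy term is +17.0 kcal/mol: of two molecules' translation and rotation only one molecule's is left in the product; the remaining +3.4 kcal/mol of the correction comes from zero-point energy and thermal enthalpy. Across all classes, over 22,021 computed steps in which two molecules become one (none larger than 28 non-hydrogen atoms), the corrections have their median at +18.1 kcal/mol; +16.1 kcal/mol to +19.7 kcal/mol holds four in five; for a step whose class is not counted, that gives: electronic reaction energy plus 18.1 kcal/mol, margin 2.0 kcal/mol. That count is mostly of cycloadditions, though, and a whole class of any kind can lie outside its margin, often at about 15 kcal/mol. For the 473 steps counted in this class alone the correction has a median of +19.7 kcal/mol and spans +18.8 kcal/mol to +20.5 kcal/mol in four cases of five; this step's own correction lies inside that range. The reaction energy in free energy of a further step of this class is estimated by its electronic reaction energy plus 19.7 kcal/mol, the margin being 0.9 kcal/mol, as far as that range reaches from the median; such a margin covers the correction alone and says nothing of how accurate either reaction energy is. For this step the coarser estimate is -15.7 kcal/mol, the computed value -13.4 kcal/mol: 2.3 kcal/mol away, outside the coarser rule's margin of 2.0 kcal/mol. Worked with the class's median, -33.8 kcal/mol plus 19.7 kcal/mol comes to -14.1 kcal/mol, 0.7 kcal/mol from the computed -13.4 kcal/mol, inside the class's margin of 0.9 kcal/mol; here the class's rule comes nearer.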